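Which bonds have to be made and broken, named by their named atoms, in `C[N+:2](C)([CH2:1][CH3:9])[CH-:3][c:7]1ccncc1>>[CH2:9]=[CH2:1].C[N:2](C)[CH2:3][c:7]1ccncc1`?

The step drawn here, read from left to right, is an alpha',beta elimination of a free ammonium ylide over five centres, the ylide carbon taking the beta hydrogen, giving an alkene and a tertiary amine.

H9-C3 forms, while H9-C9 and C1-N2 break. H9 passes from C9 to C3. C9-C1 rises to a double bond.

What stands on the left side? It is one molecule, an ammonium ylide. N2 carries the formal positive charge and four carbon substituents: two methyl groups, the ethyl group bound through C1, and C3. C9 is the methyl end of that ethyl group, with three hydrogens, H9 among them, and C1 has two hydrogens. C3 carries the formal negative charge and one hydrogen. It is bonded to C7, the carbon of the pyridine ring that stands opposite the ring nitrogen.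

What stands on the right side? There are two molecules. One is ethene, `[CH2:9]=[CH2:1]`, made of C9 and C1, each with two hydrogens. The other is the tertiary amine `C[N:2](C)[CH2:3][c:7]1ccncc1`, in which N2 has three carbon substituents: two methyl groups and C3. C3 is a methylene carbon between N2 and the pyridine ring, with the former H9 as one of its two hydrogens. N2 and C3 carry no formal charge on this side.

The geometries come from B3LYP-D3(BJ)/def2-SVP and stay the same at both levels; each reaction energy is taken between the separate, relaxed molecules of the two sides; electronic energies in the gas phase are used throughout.

From B3LYP-D3(BJ)/def2-SVP to B3LYP-D3(BJ)/def2-TZVP this step's reaction energy goes from -21.6 kcal/mol to -24.2 kcal/mol; that is a shift of -2.6 kcal/mol.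

In this class, with 35 steps counted, the median shift is -2.2 kcal/mol and eight of ten fall between -3.3 kcal/mol and -1.0 kcal/mol; among those counted, this step lies inside that span.

Given a further step of the class, the class's rule gives that step's reaction energy at B3LYP-D3(BJ)/def2-TZVP as the one at B3LYP-D3(BJ)/def2-SVP less 2.2 kcal/mol; 1.2 kcal/mol is the margin (how far that span reaches from its median); what the margin covers is the shift's spread among the counted steps, not the error of either level; in this class the margin exceeds half of the median shift (1.2 kcal/mol against 2.2 kcal/mol): eight of ten counted steps shift the same way, by anything from -3.3 kcal/mol to -1.0 kcal/mol, so the rule gives the direction rather than the size.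

Worked on this step, -21.6 kcal/mol less 2.2 kcal/mol makes -23.8 kcal/mol; at B3LYP-D3(BJ)/def2-TZVP the calculation gives -24.2 kcal/mol; the two values lie 0.4 kcal/mol apart, inside the margin; the rule aside, 2.6 kcal/mol separates the value at B3LYP-D3(BJ)/def2-SVP from the value at B3LYP-D3(BJ)/def2-TZVP.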